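`C[C:3]1(C)[CH:4]=[C:7](c2ccoc2)[CH:2]=[CH:8][S:5]1`

What exactly changes between the two sides of this sulfur ring step, bond by bond?

Two methyl groups sit on C3, right beside S5, and a furan ring sits on C7, in the step `C[C:3]1(C)[CH:4]=[C:7](c2ccoc2)[CH:2]=[CH:8][S:5]1>>C[C:3](C)=[CH:4]/[C:7](c1ccoc1)=[CH:2]\[CH:8]=[S:5]`. As drawn, from left to right, this step is a six-electron ring opening of a 2H-thiopyran, in which the bond from sulfur to the saturated ring carbon breaks, to an open-chain thiocarbonyl compound with a cis middle double bond.

Take the left side. It is a six-membered ring of five carbons and one sulfur, with two carbon-carbon double bonds in it. Now the right side. It is an open chain of five carbons and one sulfur, with three double bonds separated by single bonds; one end of the chain is S5 and the other is C3.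

Between the two sides, S5-C3 breaks, and no bond forms between atoms that were unconnected on the left. Walk along the chain from C3: C3-C4 rises to a double bond, C4-C7 drops to a single bond, C7-C2 rises to a double bond, C2-C8 drops to a single bond, and S5-C8 rises to a double bond. On the right, S5 is a terminal sulfur bonded to C8 alone. C8 carries one hydrogen, as do C4 and C2, while C7 carries none.

Throughout this class one molecule becomes another; a single level serves throughout, B3LYP-D3(BJ)/def2-SVP in the gas phase, for geometries and harmonic frequencies too; the two reaction energies told here are taken between the reactant and the product, each at its lowest located minimum, as the product side's energy less the reactant side's. The correction of this step is -0.9 kcal/mol: its reaction energy is 11.6 kcal/mol in electronic energy and 10.7 kcal/mol with zero-point energy. Zero-point energy is what vibrations hold even at absolute zero; no molecule is gained or lost here, so the correction reflects stiffer or softer vibrations, not more or fewer of them. Leaving the class aside and counting all 14,077 computed steps in which one molecule becomes another, none larger than 26 non-hydrogen atoms, the corrections have their median at 0.0 kcal/mol; -0.9 kcal/mol to +1.8 kcal/mol holds four in five; for a step whose class is not counted, that gives: the electronic reaction energy as it stands, margin 1.8 kcal/mol. For the 290 steps counted in this class alone the correction has a median of -1.0 kcal/mol and spans -1.2 kcal/mol to -0.8 kcal/mol in four cases of five; this step lies inside that range. With the class known, take 1.0 kcal/mol off a further step's electronic reaction energy to get the one with zero-point energy, with a margin of 0.2 kcal/mol, that range's farthest reach from its median; the margins told here describe the correction's spread, not the reaction energy's accuracy. Here the rule by the count of molecules leaves 11.6 kcal/mol as it stands, and the calculation gives 10.7 kcal/mol: a gap of 0.9 kcal/mol, inside that rule's margin of 1.8 kcal/mol. By the class's rule the estimate is 11.6 kcal/mol less 1.0 kcal/mol, or 10.6 kcal/mol: a gap of 0.1 kcal/mol to the computed 10.7 kcal/mol, inside that rule's margin of 0.2 kcal/mol; here the class's rule comes nearer.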